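`N#Cc1ccc([N:3]=[N+:2]=[N-:9])cc1.C[CH:8]=[CH2:4]>>C[C@H:8]1[N:9]=[N:2][N:3](c2ccc(C#N)cc2)[CH2:4]1`

`N#Cc1ccc([N:3]=[N+:2]=[N-:9])cc1.CO[CH:8]=[CH2:4]>>CO[C@@H:8]1[N:9]=[N:2][N:3](c2ccc(C#N)cc2)[CH2:4]1`

Read from left to right, both reactions drawn here are of one class: each is a 1,3-dipolar cycloaddition of an azide to an alkene.

The single change between the two structures is the group on C8: a methyl group in the methyl member, and a methoxy group, attached through its oxygen, in the methoxy member. The azide partner is identical in both reactions: a benzene ring with a cyano group and an azide group at opposite ring positions. Its three nitrogens form a chain: N3 is bonded to the ring, N2 stands in the middle with a formal positive charge, and N9 is the terminal atom with a formal negative charge. The alkene partner is propene in the methyl member and methyl vinyl ether in the methoxy member. In each alkene, C4 is the unsubstituted methylene end of the double bond, and C8 is the other end, carrying one hydrogen and the varied group. Two bonds form in each reaction: N3-C4 and N9-C8. C4-C8 drops to a single bond, and N3-N2 drops to a single bond. No pair of bonded atoms comes apart in the drawing. The varied group stands directly on a reacting atom, C8, which gains the bond to N9. Each product is a triazoline, a five-membered ring of N3, N2, N9, C8 and C4, with a double bond between N2 and N9. In this ring, N3 carries the cyanophenyl group and C4 remains a methylene.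

No lower barrier is named where the two lie within 1.0 kcal/mol; the geometries come from the gas phase for both media; the kind of energy and the level stay the same throughout: electronic energy, at B3LYP-D3(BJ)/def2-SVP; the zero of both barriers is the separated molecules.

The methyl member comes to a barrier of 13.1 kcal/mol in the gas phase, the methoxy member to one of 16.6 kcal/mol: the two lie 3.5 kcal/mol apart, and the methyl member has the lower barrier.

In a conductor-like polarizable continuum model of acetonitrile the calculation gives 14.0 kcal/mol for the methyl member and 17.6 kcal/mol for the methoxy member; between the two lies a gap of 3.6 kcal/mol, the methyl member being the lower.

The barriers move by +0.9 kcal/mol for the methyl member and by +1.0 kcal/mol for the methoxy member between the gas phase and the conductor-like model of acetonitrile: the gap (the methoxy member's barrier less the methyl member's) goes from +3.5 kcal/mol to +3.6 kcal/mol and so moves by 0.1 kcal/mol.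

Taking the counted pairs of the class together, 490 pairs of 505 reactions, by size, the median move is 1.4 kcal/mol for a barrier and 0.5 kcal/mol for a gap, and eight gaps of ten move by 1.1 kcal/mol or less; 278 of the pairs have a gap that is called in the gas phase: in the conductor-like model of acetonitrile the order is kept in 228 of these, turned round in none and too close to call in 50; this pair is among those counted.

With a further pair of the class in view, the gap in the gas phase carries over to the conductor-like model of acetonitrile as it is, within 1.1 kcal/mol in eight cases of ten; a barrier by itself moves by 1.4 kcal/mol in the median, at least twice as far as a gap (0.5 kcal/mol); these numbers leave aside how near the continuum model comes to the truth.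

For this pair the gap's move is 0.1 kcal/mol: within the 1.1 kcal/mol of eight in ten; and the order stands: the lower barrier is the methyl member's in the gas phase and in the conductor-like model of acetonitrile.

How often such an estimate holds was counted on some computed cases of the class; for further cases it may hold less often.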